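`C[C:4]([N:3]=[C:5]=O)=[CH2:2]`

The bonds to be made and altered are C2-C5, C4-C2, C4-N3 and N3-C5, in the reaction `C[C:4]([N:3]=[C:5]=O)=[CH2:2]>>C[C:4]1=[N:3][C:5](=O)[CH2:2]1`. A carbon-carbon bond forms, a carbon-nitrogen single bond becomes a double bond, a carbon-carbon double bond becomes a single bond and a carbon-nitrogen double bond becomes a single bond: this pattern the step shares with the other members of its class, steps that start from one molecule, all from a public data set, all recomputed alike. The sorting looks at the changing bonds and at which of them share an atom, at nothing beyond in the molecule; the members hold up to 10 non-hydrogen atoms. The reactant is an open-chain isocyanate: its nitrogen, N3, is bonded to the alkene carbon C4 and doubly bonded to the isocyanate carbon C5. C4 also carries a methyl group and is doubly bonded to C2, a terminal methylene carbon with two hydrogens. C5 has as its neighbours N3 and a doubly bonded oxygen. Read along the chain, the atoms C2, C4, N3 and C5 are linked by a double bond, a single bond and a double bond, and C2 and C5 are the two ends of that chain. Those ends join: C2-C5 forms, between the methylene carbon and the isocyanate carbon. C4-C2 drops to a single bond, N3-C5 drops to a single bond, and C4-N3 rises to a double bond. What is new in the product is a four-membered ring: C4, with its methyl group, is now an imine carbon, C2 is a ring methylene, and C5 is a ring carbonyl carbon. Geometries from B3LYP-D3(BJ)/def2-SVP; on them electronic energies in the gas phase, barriers from the minimum at the reactant end of the path. 41.9 kcal/mol at M06-2X/def2-TZVP, 38.9 kcal/mol at ωB97M-V/def2-TZVP: this step's barrier moves by -3.0 kcal/mol between the two. The class's own record, 289 steps computed alike: a median move of -2.1 kcal/mol, eight of ten from -2.8 kcal/mol to -1.5 kcal/mol: this step lies under the lower end of that span. An estimate for a next step of the class computed alike: its barrier at M06-2X/def2-TZVP and the class's median on top, 0.7 kcal/mol either way, for the barrier at ωB97M-V/def2-TZVP; eight of ten or more of the counted steps bear that out. Left as it stands, this step's 41.9 kcal/mol at M06-2X/def2-TZVP lies 3.0 kcal/mol from its barrier at ωB97M-V/def2-TZVP; once the median is added the distance is 0.9 kcal/mol (the sum: 39.8 kcal/mol): outside the allowance. This step belongs to the 289 steps counted.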